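Let us stand at the board and read the two molecules. `C[c:6]1nc[cH:5][n:2][n:7]1` is a six-membered ring holding three nitrogens. A methyl group sits on C6, whose ring neighbours are N7 and an unlabelled nitrogen. C5 carries a hydrogen, and its ring neighbours are N2 and an unlabelled carbon. N2 and N7 are bonded to each other, so these two nitrogens sit side by side between C5 and C6. The partner, `c1cc(C[C:4]#[CH:9])co1`, is a terminal alkyne: C9 carries a hydrogen, and C4 carries a methylene group that leads to a furan ring.

Written out whole, the step in front of us is `C[c:6]1nc[cH:5][n:2][n:7]1.c1cc(C[C:4]#[CH:9])co1>>C[c:6]1nc[cH:5][cH:9][c:4]1Cc1ccoc1.[N:2]#[N:7]`. As drawn, from left to right, this step is a Diels-Alder reaction of a triazine or pyridazine with an alkyne in which dinitrogen leaves in the same kinetic step. From the saddle point the path followed at this level leads down to the aromatic ring and dinitrogen and passes the bicyclic adduct's geometry without stopping at a minimum.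

Now we compare the two sides. In the drawn product C4 is bonded to C6 and C9 to C5, so a new six-membered ring with one nitrogen carries the methyl group on C6 and the methylene group with the furan ring on C4. N2 and N7 are gone from that ring and stand as dinitrogen. So C6-C4 forms, C5-C9 forms, C6-N7 breaks and N2-C5 breaks.

Before the numbers come, we fix two conventions. Unless something else is named, barriers are counted from the complex of the two partners and given in electronic energy, in the gas phase, at B3LYP-D3(BJ)/def2-SVP. Bond orders are Wiberg bond orders in the IAO basis.

We start with the distances between C6 and C4 and between C5 and C9, and with C6-N7 and N2-C5 in the ring. 1% of the way along the stretch of the path in which the bonds change, the electronic energy at B3LYP-D3(BJ)/def2-SVP in the gas phase lies 21.6 kcal/mol above the complex of the two partners; C6-C4 measures 2.60 Å (bond order 0.08), C5-C9 measures 2.42 Å (0.10), C6-N7 measures 1.35 Å (1.37), N2-C5 measures 1.34 Å (1.42).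

Where does the transition state lie on the way to C6-C4 and C5-C9? The transition state comes at 17% of the stretch of the path in which the bonds change. The calculation gives the saddle point on the way to these two bonds a 29.2 kcal/mol barrier above the complex of the two partners, in electronic energy at B3LYP-D3(BJ)/def2-SVP in the gas phase. The same saddle point, with C6 and C5 in the same places, carries a 30.5 kcal/mol barrier above the complex of the two partners, in electronic energy at ωB97M-V/def2-TZVP//B3LYP-D3(BJ)/def2-SVP in the gas phase.

How far have C6-C4, C5-C9, C6-N7 and N2-C5 come at that saddle point? At the transition state the four forming and breaking bonds stand, on average, at 20% of their change in bond order; under 40% counts as early and over 60% as late, so it is early; the per cent of the stretch measures something else, the place on the way.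

Do the bonds at C6 and at C5 change together, or one after the other? Along the path C6-C4 changes before C6-N7, and along the path C5-C9 changes before N2-C5. For the two bonds that break, C6-N7 and N2-C5, along the path N2-C5 and C6-N7 change together. For these bonds at C6 and C5, the path runs in two stages through a single transition state, with no minimum between them.

Next we turn to the same four bonds, C6-N7 and N2-C5 in the ring and C6-C4 and C5-C9 joining it. 75% of the way along the stretch of the path in which the bonds change, the electronic energy at B3LYP-D3(BJ)/def2-SVP in the gas phase lies 24.9 kcal/mol below the complex of the two partners; C6-C4 measures 1.48 Å (bond order 1.10), C5-C9 measures 1.46 Å (1.17), C6-N7 measures 1.83 Å (0.49), N2-C5 measures 1.85 Å (0.49).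

The point at 75% of that stretch is not the path's end: its energy stands 68.0 kcal/mol above the minimum at the product end of the path. The step comes with a -92.9 kcal/mol reaction energy between the minima at the two ends of the path, in electronic energy at B3LYP-D3(BJ)/def2-SVP in the gas phase.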